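Notes to self on this step. At the reactant end there are two molecules and no new bond between them: the azomethine ylide `C/[N+:2]([CH2-:4])=[CH:3]\C#N` and the imine `C/[CH:9]=[N:6]/C`. In the ylide, N2 carries a methyl group and the formal plus charge, C4 is a methylene end with the formal minus charge, and C3 carries the cyano group. In the imine, C9 and N6 are doubly bonded, and each carries a methyl group. The drawn product is `C[N:2]1[CH2:4][C@@H:9](C)[N:6](C)[C@@H:3]1C#N`. It holds a five-membered ring with two ring nitrogens. Reading across the drawing, two bonds form, C3-N6 and C4-C9, and N2-C3 and N6-C9 each drop to a single bond. Each ylide end, C3 and C4, picks up one imine atom, so N2 stands in the ring between them and C9 stands next to N6 there. The cyano group stays on C3 and the three methyl groups stay on N2, N6 and C9 in the drawing. C4 stays a methylene, now in the ring. The product as drawn has two stereocentres, C3 and C9.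

As drawn, from left to right, this step is a 1,3-dipolar cycloaddition of an azomethine ylide to an imine.

Three things stay open here, and each gets its question at the spot on the path where it comes up. Two conventions for these notes. What follows is electronic energy at B3LYP-D3(BJ)/def2-SVP in the gas phase, with each barrier counted from the complex of the two partners, wherever nothing else is named. Bond orders are Wiberg bond orders in the IAO basis.

Keep an eye on the two gaps C3-N6 and C4-C9 along the path: once 26% of the stretch of the path in which the bonds change lies behind, the electronic energy at B3LYP-D3(BJ)/def2-SVP in the gas phase has come to 7.6 kcal/mol above the complex of the two partners; C3-N6 measures 2.47 Å (bond order 0.14), C4-C9 measures 2.40 Å (0.19).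

Where does the transition state lie? The transition state lies at 43% of the stretch of the path in which the bonds change. This transition state is exo: the methyl group on C9 points away from N2, the dipole's middle atom.

How high does it stand? The climb comes out as a barrier that comes to 9.9 kcal/mol in electronic energy above the complex of the two partners at B3LYP-D3(BJ)/def2-SVP in the gas phase. Beside it stands a barrier that comes to 12.1 kcal/mol in electronic energy above the complex of the two partners at ωB97M-V/def2-TZVP//B3LYP-D3(BJ)/def2-SVP in the gas phase.

How far have the forming bonds come at the transition state? At the transition state the two forming bonds stand, on average, at 34% of their change in bond order; under 40% counts as early and over 60% as late, so it is early; the per cent of the stretch measures something else, the place on the way. The path runs in one stage.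

Back to C3-N6 and C4-C9: once 77% of the stretch of the path in which the bonds change lies behind, the electronic energy at B3LYP-D3(BJ)/def2-SVP in the gas phase has come to 7.4 kcal/mol below the complex of the two partners; C3-N6 measures 1.96 Å (bond order 0.66), C4-C9 measures 1.71 Å (0.87). At 77% of that stretch the path is not yet at its end: the energy there lies 27.0 kcal/mol above the minimum at the product end of the path. The step comes with a -34.4 kcal/mol reaction energy in electronic energy between the minima at the two ends of the path at B3LYP-D3(BJ)/def2-SVP in the gas phase. B3LYP-D3(BJ)/def2-SVP puts this step's reaction energy too high: on the same geometries ωB97M-V/def2-TZVP gives -43.3 kcal/mol.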